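`[CuH:3]<-1(<-[P](C)(C)C)(<-[CH2:2]=[CH:1]1C(=O)Nc1ncc2c(ncnc2Nc2cccc(Br)c2)c1)<-[P:4](C)(C)C`

A hydride H3 and the alkene C1-C2, held side-on, sit on the copper atom Cu3. I write the step down first: `[CuH:3]<-1(<-[P](C)(C)C)(<-[CH2:2]=[CH:1]1C(=O)Nc1ncc2c(ncnc2Nc2cccc(Br)c2)c1)<-[P:4](C)(C)C>>[Cu:3](<-[P:4](C)(C)C)(<-[P](C)(C)C)[C@H:1]([CH3:2])C(=O)Nc1cc2c(cn1)c(ncn2)Nc1cccc(c1)Br`. At the start Cu3 holds two trimethylphosphine ligands. C1 is the inner alkene carbon, and C2 is the bare end. C1 also carries an amide carbonyl. The amide nitrogen leads into a fused ring system with nitrogen atoms in it, and that system ends in a bromophenyl amine. I name the event to myself. What happens here is the shift of a hydride from copper to the end carbon of a bound alkene. By the drawing, C2-H3 forms, and Cu3-H3 and Cu3-C2 break. Which carbon takes H3, and which one keeps the copper? The drawing set the direction of addition, the calculation did not find it, and the direction with Cu3 on C2 is not told here. Did anything else in this molecule get a chance? No other reactive group of the molecule was tested. Which electronic state am I reading? The complex was taken as a singlet throughout. Now I turn to the shape. OrbMol v2 (a neural network potential) supplied both energies and geometries; OrbMol v2 imitates ωB97M-V/def2-TZVPD, and a small network taught at this level on similar steps corrected geometries and energies alike. Does H3 leave the copper early? Cu3-H3 is 1.57 Å both at the outset and at the top. What is H3 doing at C2? At the top C2-H3 is 1.91 Å, at the finish 1.09 Å. Does the copper keep its hold on C2 at the top? Cu3-C2 runs from 2.11 Å at the outset to 2.07 Å at the top and to 2.90 Å at the finish. What happens to the alkene bond as H3 arrives? At the top C1-C2 stands at 1.41 Å; it is 1.37 Å at the outset and 1.52 Å at the finish. Where does the copper land? Cu3-C1 is 2.06 Å at the finish. And the phosphines? Cu3-P4 is 2.30 Å at the top and 2.28 Å at the finish. What does the climb cost? Counting starts at the starting minimum, with gas-phase electronic energy. I find a saddle point 2.1 kcal/mol above the start. The path was followed from a single starting conformer. How far down is the finish? The second minimum sits 26.6 kcal/mol below the first. How tall is the way back? I read off a return barrier of 28.7 kcal/mol. How firm are these barriers? In one direction, forward or back, the barrier lies near the method's error. The electronic energies hold no zero-point energy, while a hydrogen moves in this step. Only this step of the cycle was calculated.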